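`CC(C)[C-:6]([N+:8]#[C:7]C)[CH:2]=[C:5](C)[CH3:1]`

Find two bonds in this drawing, H1-C1 and H1-C7: `CC(C)[C-:6]([N+:8]#[C:7]C)[CH:2]=[C:5](C)[CH3:1]>>CC(C)[C:6](/[N:8]=[CH:7]/C)=[CH:2]/[C:5](C)=[CH2:1]`. H1-C1 has to break and H1-C7 has to form. Now read along the chain: C1-C5 rises to a double bond, C5-C2 drops to a single bond, C2-C6 rises to a double bond, and N8-C7 drops from a triple to a double bond. As drawn, from left to right, this step is a [1,6] shift of hydrogen from a methyl group, cis to the dipole on the far carbon of the vinyl group, to the nitrile carbon of a C-vinyl nitrile ylide, giving a 2-azatriene.

Which groups stand on or next to the reacting atoms? C1 is a methyl carbon on C5, and C5 bears a second methyl group. C7 carries a methyl group of its own, and C6 carries an isopropyl group beside N8. As drawn, C6 has the formal negative charge and N8 the formal positive charge. That leaves you with some open questions. Where does H1 stand at the saddle point, how far has each bond come, and what does the passage cost?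

Take the geometry. The optimised structure has H1-C7 at 1.42 Å and H1-C1 at 1.32 Å at the transition state. For scale, the path has H1-C1 measuring 1.11 Å at the reactant end of the path and H1-C7 measuring 1.11 Å at the product end of the path.

Now for progress, where bond orders are Wiberg bond orders in the IAO basis and charges are IAO charges, at B3LYP-D3(BJ)/def2-SVP. H1-C1 has covered 45% of the way to its product bond order at the transition state, and H1-C7 has covered 44% of the way to its product bond order. Which of the two has come further? At the transition state, H1-C1 and H1-C7 are about equally far along. And the carbon chain? You find a C1-C5 bond order of 1.25 at the transition state, a C2-C6 bond order of 1.28 and a C5-C2 bond order of 1.52. Between C6 and N8 the calculation has an N8-C6 bond order of 1.41.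

What charge does H1 carry on its way? The hydrogen has 0.13 e on H1 at the reactant end of the path and 0.13 e on H1 at the transition state. At the receiving end, C7 has -0.07 e on C7 at the reactant end of the path and 0.02 e on C7 at the transition state.

Where does this saddle point lie between the two ends? The transition state is central, and the path runs in one stage.

How high is the climb? Energies are given in electronic energy at ωB97M-V/def2-TZVP//B3LYP-D3(BJ)/def2-SVP in the gas phase and a barrier is counted from the reactant at its lowest located minimum, unless something else is named. The calculation gives a barrier of 14.7 kcal/mol above the reactant at its lowest located minimum, in electronic energy at ωB97M-V/def2-TZVP//B3LYP-D3(BJ)/def2-SVP in the gas phase. And where does the step end? Computed, it closes with a -25.9 kcal/mol reaction energy between the reactant and the product, each at its lowest located minimum, in electronic energy at ωB97M-V/def2-TZVP//B3LYP-D3(BJ)/def2-SVP in the gas phase.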